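I start with what is drawn. The diene is `[CH2:6]=[CH:9][C:2](=[CH2:3])C(F)(F)F`. C2 bears the trifluoromethyl group and is joined to C9 and to C3. C3 and C6 are the two methylene ends. The other molecule is `[CH2:4]=[CH:5]C(=O)OCC#N`. C5 bears the ester group, whose oxygen carries a methylene with a cyano group. C4 is a plain methylene end.

Now the bonds. C6-C5 forms. C3-C4 forms. C9-C2 rises to a double bond. C6-C9 drops to a single bond. C2-C3 drops to a single bond, and C5-C4 drops to a single bond. The product is `N#CCOC(=O)[C@@H]1CC=C(C(F)(F)F)CC1`, a ring of six atoms as drawn. The path I follow is the endo one, with the ester carbonyl group s-cis to the reacting C5-C4 double bond.

How high is the climb? The forecaster reasoned that the trifluoromethyl group pulls electron density out of the diene and weakens it as a donor. It reasoned that this should push the barrier up against an ordinary pairing of diene and acrylate. The forecaster thought that the cyanomethyl ester should be a somewhat stronger acceptor than a plain alkyl ester, which it expected to compensate in part. For the reaction energy the forecaster argued that two pi bonds would become two sigma bonds, so it expected a strong release of energy. It thought that the trifluoromethyl group on the ring alkene would change this only slightly.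

I fix my convention: barriers are counted from the separated molecules; unless something else is named they are given in electronic energy, in the gas phase, at ωB97M-V/def2-TZVP//B3LYP-D3(BJ)/def2-SVP. For this saddle point the calculation gives a 13.3 kcal/mol barrier in electronic energy above the separated molecules at ωB97M-V/def2-TZVP//B3LYP-D3(BJ)/def2-SVP in the gas phase. The blind forecast of 19.5 kcal/mol for the barrier in electronic energy above the separated molecules at ωB97M-V/def2-TZVP//B3LYP-D3(BJ)/def2-SVP in the gas phase was 6.2 kcal/mol too high. Next, the energy of the whole step: the blind forecast of -38.0 kcal/mol for the reaction energy in electronic energy between the separate, relaxed molecules of the two sides at ωB97M-V/def2-TZVP//B3LYP-D3(BJ)/def2-SVP in the gas phase was 12.5 kcal/mol too high.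

Where do I start counting? The two partners can form a complex. From that zero I get a 17.0 kcal/mol barrier in electronic energy above the complex of the two partners at ωB97M-V/def2-TZVP//B3LYP-D3(BJ)/def2-SVP in the gas phase. At the geometry's own level, counted from the complex of the two partners the barrier in electronic energy at B3LYP-D3(BJ)/def2-SVP in the gas phase is 5.9 kcal/mol higher than counted from the separated molecules. One caution: in a basis of this size each partner borrows the other's basis functions once the two are close, which lowers the complex and the transition state by a few kcal/mol against the separated molecules (basis-set superposition).

I turn to the level of theory. Keeping the structures of the saddle point and of the minima on both sides as B3LYP-D3(BJ)/def2-SVP gave them, the barrier in electronic energy above the separated molecules in the gas phase is 5.6 kcal/mol at B3LYP-D3(BJ)/def2-SVP, 10.9 kcal/mol at M06-2X/6-311+G(d,p), 12.6 kcal/mol at ωB97X-D/6-311+G(d,p), 10.0 kcal/mol at ωB97X-D/def2-SVP and 13.3 kcal/mol at ωB97M-V/def2-TZVP.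

I finish with the medium. For acetonitrile, going from the gas phase to the SMD (solvation model based on density) continuum model of acetonitrile at B3LYP-D3(BJ)/def2-SVP, in electronic energy, moves the barrier, counted from the separated molecules, by 0.7 kcal/mol, which counts as about the same. For toluene, going from the gas phase to the SMD (solvation model based on density) continuum model of toluene at B3LYP-D3(BJ)/def2-SVP, in electronic energy, moves the barrier, counted from the separated molecules, by 0.0 kcal/mol, which counts as about the same.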